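`COC(=O)C[N+:8](=[CH2:6])[O-:4].C1C[CH:3]=[CH:9]1`

In both reactions the atoms that gain new bonds are C6 and O4 of a three-atom dipole and C9 and C3 of cyclobutene, as drawn in `COC(=O)C[N+:8](=[CH2:6])[O-:4].C1C[CH:3]=[CH:9]1>>COC(=O)C[N:8]1[CH2:6][C@@H:9]2CC[C@@H:3]2[O:4]1`. N8 stands between C6 and O4 with a formal positive charge, and O4 carries the negative one. In the drawn reaction the group on N8 is the (methoxycarbonyl)methyl chain: a saturated carbon bonded to N8 and carrying the ester. The other member is `[CH2:6]=[N+:8]([O-:4])c1ccccc1`, where a phenyl ring sits directly on N8. That group is the one thing that varies.

C6-C9 and O4-C3 form, and C6-N8 and C9-C3 drop to single bonds. A ring of five atoms closes on the ring of four. N8 takes part in neither new bond, yet it is bonded to both C6 and O4, the dipole atoms that do.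

What should this group do to the barrier? The forecaster reasoned that a phenyl ring on N8 would conjugate with the dipole and stabilize the reactant. It reasoned that more energy would then be needed to bend the dipole toward the transition state. The forecaster thought that the saturated carbon would keep the ester out of conjugation with the dipole. The forecaster expected the (methoxycarbonyl)methyl member to have the lower barrier and to lie below the phenyl member by a clear gap.

Unless the sentence names something else, read every energy as electronic energy at ωB97M-V/def2-TZVP on geometries from B3LYP-D3(BJ)/def2-SVP in the gas phase and every barrier as measured from the separated molecules. Each member's transition state is the endo one; the exo paths are not compared here. The blind forecast that the (methoxycarbonyl)methyl member would have the lower barrier does not hold: the barrier in electronic energy above the separated molecules at ωB97M-V/def2-TZVP//B3LYP-D3(BJ)/def2-SVP in the gas phase for the (methoxycarbonyl)methyl member, 13.0 kcal/mol, is higher than that for the phenyl member, 10.0 kcal/mol. Concerning the size of that gap, the blind forecast of 2.5 kcal/mol for the gap by which the (methoxycarbonyl)methyl member would lie below the other, both barriers taken in electronic energy above the separated molecules at ωB97M-V/def2-TZVP//B3LYP-D3(BJ)/def2-SVP in the gas phase, came out 5.5 kcal/mol too large.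

How does the change read from one member to the other? In the calculation, with the phenyl ring on N8 exchanged for the (methoxycarbonyl)methyl group, the barrier in electronic energy above the separated molecules at ωB97M-V/def2-TZVP//B3LYP-D3(BJ)/def2-SVP in the gas phase of the (methoxycarbonyl)methyl member lies 3.0 kcal/mol above that of the phenyl member. Beside that, the barrier in electronic energy above the separated molecules at B3LYP-D3(BJ)/def2-SVP in the gas phase for the phenyl member, 3.7 kcal/mol, is lower than that for the (methoxycarbonyl)methyl member, 7.3 kcal/mol.

What do the transition states show at each forming bond? Bond orders are Wiberg bond orders in the IAO basis, at B3LYP-D3(BJ)/def2-SVP. The transition state is early in both members. Starting from C6, the carbon end of the dipole, the two members are about the same in the C6-C9 distance, the share of its change in bond order that C6-C9 has made and the share of its change in bond order that O4-C3 has made, all at the transition state. The optimised structures have lengths of 2.19 Å for C6-C9 and 2.25 Å for O4-C3 at the transition state of the phenyl member, and lengths of 2.19 Å for C6-C9 and 2.18 Å for O4-C3 at the transition state of the (methoxycarbonyl)methyl member. At the oxygen end of the dipole, O4-C3 at the transition state of the phenyl member, 2.25 Å, is longer than that bond at the transition state of the (methoxycarbonyl)methyl member, 2.18 Å.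

The step ends in `COC(=O)CN1C[C@@H]2CC[C@@H]2O1` and `c1ccc(N2C[C@H]3CC[C@H]3O2)cc1`, and the reaction energy in electronic energy between the separate, relaxed molecules of the two sides at ωB97M-V/def2-TZVP//B3LYP-D3(BJ)/def2-SVP in the gas phase for the phenyl member, -47.0 kcal/mol, and that for the (methoxycarbonyl)methyl member, -46.4 kcal/mol, are about the same.

Which way does the O4-C3 distance go with the barrier in this pair?

In this pair the lower barrier in electronic energy above the separated molecules at ωB97M-V/def2-TZVP//B3LYP-D3(BJ)/def2-SVP in the gas phase goes with the longer O4-C3 distance at the transition state.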